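In `CO[C:5](C)=[CH2:8]`, C5 carries a methoxy group and a methyl group, and a double bond joins it to C8, a methylene end with two hydrogens and no other substituent. The oxygen of the methoxy group is bonded directly to C5, and that group's own methyl sits on the oxygen. The other molecule, `[CH:7]#[N+:4][CH2-:1]`, is an open chain of three heavy atoms: C7, N4 and C1. C7 bears one hydrogen and, as drawn, is joined to N4 by a triple bond. N4 carries a formal positive charge and has no substituent beyond these two carbons. C1 bears two hydrogens and a formal negative charge, and a single bond joins it to N4. The molecule as a whole is neutral. Both ends of this chain carry hydrogen alone, so the only groups other than hydrogen on any reacting atom are the two on C5.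

The two molecules join at both ends of the chain: C7-C8 forms, and C1-C5 forms in the same step. C8-C5 drops to a single bond. No bond is drawn as breaking. In the drawn product, N4 is doubly bound to C7 and singly bound to C1, and the formal charges of the chain are gone.

The product, `CO[C@:5]1(C)[CH2:8][CH:7]=[N:4][CH2:1]1`, is a neutral five-membered ring of four carbons and one nitrogen, with one carbon-nitrogen double bond. Going round the ring from C5, the atoms run C1, N4, C7, C8 and back to C5. C5 keeps both the methoxy group and the methyl group, and as a ring carbon it now has four different neighbours, drawn with one definite configuration. C1 stands between C5 and N4 as a ring methylene, C8 stands between C5 and C7 as a ring methylene, and C7 keeps its one hydrogen.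

For this reaction's class there is a card, counted over 30 reactions that we computed ourselves; as drawn, each is a 1,3-dipolar cycloaddition of a nitrile ylide to an alkene, and each has a path that joins its two ends; all of them are computed here along the path that bonds the substituted carbon of the alkene to the ylide carbon of the dipole, and pair a nitrile ylide with a 1,1-disubstituted alkene or a monosubstituted alkene. A barrier counts from the separated molecules; all energies are electronic, at ωB97M-V/def2-TZVP//B3LYP-D3(BJ)/def2-SVP in the gas phase. On the card the middle eight tenths of the barriers run from -1.1 kcal/mol to 11.5 kcal/mol, around a median of 5.5 kcal/mol. With each member left out in turn, the median of the others misses its barrier by 4.8 kcal/mol on the mean and comes within two kcal/mol for 17% of them. Made without this reaction, the estimate is 5.0 kcal/mol. Computed for this reaction itself, the barrier is 15.5 kcal/mol. That lies over the upper end of the span of the card's middle eight tenths. At 10.5 kcal/mol too low, the estimate's miss is larger than the card's mean error of 4.8 kcal/mol. At the saddle point, for C7-C8 the card's middle eight tenths run from 2.30 Å to 2.39 Å, the card's estimate is 2.34 Å, the calculated length 2.37 Å; for C1-C5 the card's middle eight tenths run from 2.47 Å to 2.79 Å, the card's estimate is 2.59 Å, the calculated length 2.39 Å. By how far its bonds have changed, this is an early transition state.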